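In `COC[C:7](=[O:3])[SiH3:8]>>COC[C:7][O:3][SiH3:8]`, the new bond Si8-O3 has to be made and the bond Si8-C7 has to be broken. As drawn, from left to right, this step is a 1,2-shift of silicon from carbon to oxygen in an acylsilane. The reactant carries six heavy atoms: three carbons, two oxygens and one silicon. C7 is the carbonyl carbon and has three neighbours: O3 through a double bond, Si8 through a single bond, and a methylene carbon through a single bond. That methylene carbon bears two hydrogens and the ether oxygen, and the ether oxygen bears a methyl group, so the side chain on C7 is a methoxymethyl group. None of these chain atoms carries a label, and none of their bonds is among those that change. O3 has C7 as its one neighbour in the reactant. Si8 bears three hydrogens and C7, so it is a silyl group on the carbonyl carbon. No formal charge is drawn on any atom, and the reactant is an open chain. The step involves one molecule and three reacting atoms: C7, O3 and Si8. In the reactant these three are bonded in the sequence O3, C7, Si8. Si8-C7 breaks, Si8-O3 forms, and C7-O3 drops to a single bond. The hydrogens on Si8 stay on Si8, and the methoxymethyl group stays on C7. The product is an isomer of the reactant. What is new in it is the Si8-O3 bond: O3 now bears C7 and Si8 through two single bonds, Si8 bears O3 and three hydrogens, and C7 bears O3 and the methylene carbon, with two bonds and no charge drawn, a carbene carbon as drawn. Counted from the reactant at its lowest located minimum; in this class one molecule passes through the saddle point; all at B3LYP-D3(BJ)/def2-SVP in the gas phase, the geometries and harmonic frequencies too. Vibrations keep half a quantum each even at absolute zero: the zero-point energy; its change on the way to the saddle point goes into the barrier. This reaction's barrier: 39.7 kcal/mol in electronic energy, 39.0 kcal/mol with zero-point energy; the correction is -0.7 kcal/mol. 81 reactions of the class are counted: their median correction is -0.7 kcal/mol, and four of five run from -1.1 kcal/mol to -0.4 kcal/mol. Among these reactions a correction of -0.7 kcal/mol brought the electronic barrier to the one with zero-point energy, within a margin of 0.4 kcal/mol, in at least four cases in five. 39.7 kcal/mol less 0.7 kcal/mol leaves 39.0 kcal/mol; computed: 39.0 kcal/mol; the gap, 0.0 kcal/mol, lies inside the margin. B3LYP-D3(BJ)/def2-SVP puts this step's electronic barrier too high: on the same geometries ωB97M-V/def2-TZVP gives 32.2 kcal/mol.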